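`C[C:9](=[O:7])/[CH:1]=[CH:8]/Cl.C/[CH:6]=[CH:2]/c1cc(F)cc(F)c1`

The ring of six reacting atoms, O7, C9, C1, C8, C2 and C6, can be traced in the reaction as drawn: `C[C:9](=[O:7])/[CH:1]=[CH:8]/Cl.C/[CH:6]=[CH:2]/c1cc(F)cc(F)c1>>C[C:9]1=[CH:1][C@H:8](Cl)[C@H:2](c2cc(F)cc(F)c2)[C@@H:6](C)[O:7]1`. The chlorine stands on C8, a methyl group on C6 and the difluorinated aryl ring on C2. C8-C2 forms and O7-C6 forms, and these two new bonds close the ring. C9-O7 drops to a single bond, C8-C1 drops to a single bond and C2-C6 drops to a single bond, while C1-C9 rises to a double bond. The transition state on this path is endo. The step drawn here, read from left to right, is a hetero-Diels-Alder reaction of a heterodiene with an alkene.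

One saddle point stands at the top of this path, but how high is it? Which kind of energy is meant, and from which starting point is the climb counted? What becomes of the figure when the kind of energy changes, and what becomes of it when the zero moves?

Here the level is ωB97M-V/def2-TZVP//B3LYP-D3(BJ)/def2-SVP in the gas phase, energies are told in electronic energy and a barrier is measured from the separated molecules, save where something else is named. On that convention the step has a barrier that comes to 20.1 kcal/mol above the separated molecules, in electronic energy at ωB97M-V/def2-TZVP//B3LYP-D3(BJ)/def2-SVP in the gas phase. A ladder of energies starts from this value. Its next rung carries a barrier that comes to 21.7 kcal/mol above the separated molecules, in electronic energy with zero-point energy at ωB97M-V/def2-TZVP//B3LYP-D3(BJ)/def2-SVP in the gas phase. The rung after it carries a barrier that comes to 20.9 kcal/mol above the separated molecules, in enthalpy at ωB97M-V/def2-TZVP//B3LYP-D3(BJ)/def2-SVP in the gas phase. The free-energy rungs begin with a barrier that comes to 36.2 kcal/mol above the separated molecules, in free energy (harmonic, 1 atm) at ωB97M-V/def2-TZVP//B3LYP-D3(BJ)/def2-SVP in the gas phase. Changing the standard state gives a barrier that comes to 34.3 kcal/mol above the separated molecules, in free energy (harmonic, 1 M) at ωB97M-V/def2-TZVP//B3LYP-D3(BJ)/def2-SVP in the gas phase. The treatment of low modes after Grimme places the entropy of each vibration between that of a harmonic oscillator and that of a free rotor, closer to the rotor the softer the vibration, while zero-point energy and enthalpy stay harmonic. That treatment gives a barrier that comes to 37.0 kcal/mol above the separated molecules, in free energy (low modes after Grimme, 1 atm) at ωB97M-V/def2-TZVP//B3LYP-D3(BJ)/def2-SVP in the gas phase. Under the other standard state the step has a barrier that comes to 35.1 kcal/mol above the separated molecules, in free energy (low modes after Grimme, 1 M) at ωB97M-V/def2-TZVP//B3LYP-D3(BJ)/def2-SVP in the gas phase.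

Every rung so far counts from the separated molecules. The two partners also form a complex, and that minimum offers a second zero. This second zero gives a barrier that comes to 27.8 kcal/mol above the complex of the two partners, in electronic energy at ωB97M-V/def2-TZVP//B3LYP-D3(BJ)/def2-SVP in the gas phase. The same zero also carries a barrier that comes to 31.7 kcal/mol above the complex of the two partners, in free energy (harmonic, 1 atm) at ωB97M-V/def2-TZVP//B3LYP-D3(BJ)/def2-SVP in the gas phase. Counted from the complex of the two partners the barrier in electronic energy at B3LYP-D3(BJ)/def2-SVP in the gas phase is 10.7 kcal/mol higher than counted from the separated molecules. Keep basis-set superposition in mind: with a double-zeta basis, partners that sit close use each other's basis functions, so the complex and the saddle point both come out a few kcal/mol too low relative to the separated molecules.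

Where does the step lead? The path has a reaction energy of -20.1 kcal/mol between the minima at the two ends of the path, in electronic energy at ωB97M-V/def2-TZVP//B3LYP-D3(BJ)/def2-SVP in the gas phase. The same two minima have a reaction energy of -16.3 kcal/mol between the minima at the two ends of the path, in electronic energy at B3LYP-D3(BJ)/def2-SVP in the gas phase.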